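`C=C[N:1]=[N+:4]=[N-:8].C/[CH:5]=[CH:9]\[N+](=O)[O-]>>C=C[N:1]1[N:4]=[N:8][C@@H:9]([N+](=O)[O-])[C@H:5]1C`

`C=CC[N:1]=[N+:4]=[N-:8].C/[CH:5]=[CH:9]\[N+](=O)[O-]>>C=CC[N:1]1[N:4]=[N:8][C@@H:9]([N+](=O)[O-])[C@H:5]1C`

Each of the two reactions drawn here, read from left to right, is a 1,3-dipolar cycloaddition of an azide to an alkene.

The single change between the two structures lies on N1 of the azide: the vinyl member carries a vinyl group there, the allyl member an allyl group. In the vinyl member an alkene carbon is bonded directly to N1; in the allyl member a methylene carbon stands between N1 and the alkene unit. N1 is a reacting atom and gains a bond, and the varied group sits on that atom. The azide chain runs N1, N4, N8. The partner in both members is the same nitroalkene: C5 bears a methyl group, C9 bears a nitro group, and a double bond joins C5 and C9. In both members N1-C5 forms and N8-C9 forms, and C5-C9 and N1-N4 each drop to a single bond. No bond is drawn as breaking. Each product is a triazoline, a five-membered ring of N1, N4, N8, C9 and C5, with a double bond between N4 and N8. The nitro group stays on C9 and the methyl group on C5. The vinyl or allyl group stays on N1, with its own double bond as drawn in the reactant.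

One set of geometries, from B3LYP-D3(BJ)/def2-SVP, serves both levels; for either member a barrier is the height above the separated molecules; at 1.0 kcal/mol or less a gap counts as too close to call; the kind of energy and the medium stay the same throughout: electronic energy, in the gas phase.

At B3LYP-D3(BJ)/def2-SVP one finds a barrier of 12.8 kcal/mol for the vinyl member and of 9.5 kcal/mol for the allyl member: the two lie 3.3 kcal/mol apart, and the allyl member has the lower barrier.

The barriers at B3LYP-D3(BJ)/def2-TZVP are 16.6 kcal/mol for the vinyl member and 15.0 kcal/mol for the allyl member: the two lie 1.6 kcal/mol apart, and the allyl member has the lower barrier.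

Set against B3LYP-D3(BJ)/def2-SVP, B3LYP-D3(BJ)/def2-TZVP moves the vinyl member's barrier by +3.8 kcal/mol and the allyl member's by +5.5 kcal/mol; the gap between the two, counted as the allyl member's barrier less the vinyl member's, changes from -3.3 kcal/mol to -1.6 kcal/mol, by 1.7 kcal/mol.

Among 490 counted pairs that 505 reactions of the class form, a gap moves by 0.5 kcal/mol in the median where a barrier moves by 4.1 kcal/mol (sizes alone), and by 1.0 kcal/mol or less in eight pairs of ten; where the gap is called at B3LYP-D3(BJ)/def2-SVP, in 278 pairs, the order holds at B3LYP-D3(BJ)/def2-TZVP in 234, turns in none and is too close to call in 44; the count holds this pair too.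

Turning to a further pair of the class, the estimate of the gap at B3LYP-D3(BJ)/def2-TZVP is the gap at B3LYP-D3(BJ)/def2-SVP, to within 1.0 kcal/mol in eight cases of ten; a single barrier is another matter: its median move, 4.1 kcal/mol, is at least twice the gap's, 0.5 kcal/mol; the 1.0 kcal/mol comes from the spread of the gaps' moves and holds nothing of the error of either level.

With 1.7 kcal/mol, the move of this pair's gap lies beyond the 1.0 kcal/mol that eight of ten keep; and the order stands: the lower barrier is the allyl member's at B3LYP-D3(BJ)/def2-SVP and at B3LYP-D3(BJ)/def2-TZVP.

How often such an estimate holds was counted on some computed cases of the class; for further cases it may hold less often.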